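The groups at the reacting atoms are read off the step as drawn: `CO[B:2](OC)[CH2:5]/[CH:1]=[CH:7]/C.FC(F)[CH:3]=[O:8]>>CO[B:2](OC)[O:8][C@@H:3](C(F)F)[C@@H:7](C)[CH:1]=[CH2:5]`. As drawn, from left to right, this step is an allylboration of an aldehyde. Two molecules stand on the left. One is a boronic ester: boron B2 carries two methoxy groups and the methylene carbon C5, and C5 is joined to C1, which is double-bonded to C7 in a trans arrangement. C7 bears a methyl group and one hydrogen. The other molecule is difluoroacetaldehyde, whose carbonyl carbon C3 carries one hydrogen and a difluoromethyl group and is double-bonded to O8. One molecule stands on the right, a borate ester in which B2 has three oxygen neighbours: the two methoxy oxygens and O8. O8 sits on C3, which also bears the difluoromethyl group, and C3 is bonded to C7. C7 now carries the methyl group and a vinyl group made up of C1 and the terminal carbon C5. New on the product side are the bonds C7-C3 and B2-O8, and C5-B2 is gone. C1-C5 rises to a double bond, C7-C1 drops to a single bond, and O8-C3 drops to a single bond. C3 and C7 are stereocentres in the product, each drawn with a defined configuration. Electronic energies in the gas phase are used throughout; the geometries come from B3LYP-D3(BJ)/def2-SVP and stay the same at both levels; by reaction energy is meant the difference between the separate, relaxed molecules of the two sides. At M06-2X/def2-TZVP this step's reaction energy is -51.0 kcal/mol; at ωB97M-V/def2-TZVP it is -48.4 kcal/mol; that is a shift of +2.6 kcal/mol. For this class (98 counted steps), the shift has its median at +2.6 kcal/mol; +2.1 kcal/mol to +3.1 kcal/mol holds eight of ten; this step is among those counted and lies inside that span. Given a further step of the class, the estimate of the reaction energy at ωB97M-V/def2-TZVP is the value at M06-2X/def2-TZVP plus 2.6 kcal/mol; the margin is 0.5 kcal/mol (how far the span above reaches from its median); what the margin covers is the shift's spread among the counted steps, not the error of either level. Worked on this step, -51.0 kcal/mol plus 2.6 kcal/mol makes -48.4 kcal/mol: the value at ωB97M-V/def2-TZVP, to the tenth.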